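I take the drawing as it stands: `CC[N:9]=[N+:1]=[N-:5].C[C:7](C1CC1)=[CH2:2]>>CC[N:9]1[N:1]=[N:5][CH2:2][C@:7]1(C)C1CC1`. On the azide, N9 carries the ethyl group. N1 stands in the middle of the three nitrogens, and N5 stands at the open end with nothing else on it. On the alkene, C7 carries a methyl group and a cyclopropyl group. C2 is a plain methylene end with two hydrogens. So the substituted nitrogen meets the substituted carbon, and the bare nitrogen meets the bare carbon.

I commit to the bonds next. Two bonds form: N9-C7 and N5-C2. They close a ring of five atoms: N9, N1, N5, C2 and C7. C7-C2 drops to a single bond. N9-N1 drops to a single bond. The ethyl group, the methyl group and the cyclopropyl ring stay as they are. C7 ends up as a quaternary carbon with four different neighbours.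

The step drawn here, read from left to right, is a 1,3-dipolar cycloaddition of an azide to an alkene.

Before any number, I ask what the structures alone would suggest. The forecaster reasoned that alkyl azides are sluggish dipoles. It judged that an unactivated alkene with a fully substituted end would be a poor partner. The forecaster concluded that the two groups on the alkene would give no large electronic acceleration. For the energy of reaction, the forecaster reasoned that swapping pi bonds for two new sigma bonds would release energy. It assumed that the new ring and its quaternary carbon would take back part of that gain.

Now I need numbers. Unless the sentence names something else, read every energy as electronic energy at ωB97M-V/def2-TZVP on geometries from B3LYP-D3(BJ)/def2-SVP in the gas phase and every barrier as measured from the separated molecules.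

How high is the pass? The saddle point sits at a barrier that comes to 20.0 kcal/mol in electronic energy above the separated molecules at ωB97M-V/def2-TZVP//B3LYP-D3(BJ)/def2-SVP in the gas phase.

The blind forecast of 24.5 kcal/mol for the barrier in electronic energy above the separated molecules at ωB97M-V/def2-TZVP//B3LYP-D3(BJ)/def2-SVP in the gas phase lies 4.5 kcal/mol over the calculated value.

I hold the structures fixed and change only the method. Level after level on the same structures (the saddle point and the minima on both sides, from B3LYP-D3(BJ)/def2-SVP), the barrier in electronic energy above the separated molecules in the gas phase reads 13.7 kcal/mol at B3LYP-D3(BJ)/def2-SVP, 22.5 kcal/mol at M06-2X/def2-TZVP, 13.8 kcal/mol at PBE0-D3(BJ)/def2-SVP, 19.1 kcal/mol at ωB97X-D/6-311+G(d,p) and 20.0 kcal/mol at ωB97M-V/def2-TZVP.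

Each shift now starts from the method that made the geometries. From B3LYP-D3(BJ)/def2-SVP to M06-2X/def2-TZVP//B3LYP-D3(BJ)/def2-SVP the barrier, counted from the separated molecules, rises by 8.8 kcal/mol; both barriers are in electronic energy in the gas phase. From B3LYP-D3(BJ)/def2-SVP to ωB97X-D/6-311+G(d,p)//B3LYP-D3(BJ)/def2-SVP the barrier, counted from the separated molecules, rises by 5.4 kcal/mol; both barriers are in electronic energy in the gas phase. From B3LYP-D3(BJ)/def2-SVP to PBE0-D3(BJ)/def2-SVP//B3LYP-D3(BJ)/def2-SVP the barrier, counted from the separated molecules, moves by 0.1 kcal/mol: the two values count as about the same; both barriers are in electronic energy in the gas phase.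

I turn to the surroundings last, one solvent and then the other. The barrier, counted from the separated molecules, rises by 1.2 kcal/mol on the way from the gas phase into a conductor-like polarizable continuum model of acetonitrile, at B3LYP-D3(BJ)/def2-SVP, in electronic energy. With the second model of that solvent, the barrier, counted from the separated molecules, moves by 0.1 kcal/mol on the way from the gas phase into the SMD (solvation model based on density) continuum model of acetonitrile, at B3LYP-D3(BJ)/def2-SVP, in electronic energy: the two values count as about the same. I change the solvent now. The barrier, counted from the separated molecules, moves by 0.7 kcal/mol on the way from the gas phase into a conductor-like polarizable continuum model of toluene, at B3LYP-D3(BJ)/def2-SVP, in electronic energy: the two values count as about the same. With its second model, the barrier, counted from the separated molecules, moves by 0.3 kcal/mol on the way from the gas phase into the SMD (solvation model based on density) continuum model of toluene, at B3LYP-D3(BJ)/def2-SVP, in electronic energy: the two values count as about the same.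

Where does the step lead? I go to the closed ring.

The step brings a reaction energy that comes to -27.2 kcal/mol in electronic energy between the minima at the two ends of the path at ωB97M-V/def2-TZVP//B3LYP-D3(BJ)/def2-SVP in the gas phase. I note a reaction energy that comes to -22.5 kcal/mol in electronic energy between the minima at the two ends of the path at B3LYP-D3(BJ)/def2-SVP in the gas phase. I add a reaction energy that comes to -30.6 kcal/mol in electronic energy between the separate, relaxed molecules of the two sides at ωB97M-V/def2-TZVP//B3LYP-D3(BJ)/def2-SVP in the gas phase.

The blind forecast of -21.0 kcal/mol for the reaction energy in electronic energy between the separate, relaxed molecules of the two sides at ωB97M-V/def2-TZVP//B3LYP-D3(BJ)/def2-SVP in the gas phase lies 9.6 kcal/mol over the calculated value.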